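The groups around the reacting atoms can be read off the drawn reaction: `C[C:5](=[O:4])[CH:9]=[C:1]=[O:10].COC(OC)[C:8](C)=[O:7]>>COC(OC)[C@:8]1(C)[O:4][C:5](C)=[CH:9][C:1](=[O:10])[O:7]1`. In the ketene an acetyl group stands on C9: C5 carries a methyl group and the carbonyl oxygen O4, and C9 bears one hydrogen and a double bond to the ketene carbon C1, whose other double bond goes to O10. The ketone partner has its carbonyl at C8, with O7 as the oxygen, and C8 carries a methyl group and a dimethoxymethyl group. In the product O4 is bonded to C8 and O7 to C1, so the two molecules are joined at two places and a ring closes. Going round the drawn ring gives C8, O4, C5, C9, C1, O7 and back to C8: six atoms, four from the ketene and two from the ketone. C8 now has four single bonds, to O4, to O7, to its methyl group and to the dimethoxymethyl group, and it is a stereocentre as drawn. Both methoxy groups and both methyl groups stay where they were. The valences of the ring atoms give the rest of the bookkeeping. C8 takes on O4 and keeps one bond to O7, and O7 in turn uses its free valence for C1. C1 takes on O7 and keeps one bond to C9, while O10 remains on C1 as a carbonyl oxygen. C5 keeps one bond to O4, and the valence freed at C5 and C9 goes into a double bond between them. The product carries this carbon-carbon double bond in the ring, with the methyl group on C5 and one hydrogen on C9, next to the carbonyl at C1. All these changes belong to one step, and the question is how high its barrier stands. No structure was relaxed in a solvent: each number there rests on single points at the gas-phase geometries and is set against the gas phase; energies are electronic, at B3LYP-D3(BJ)/def2-SVP, the barrier counted from the complex of the two partners; 0.5 kcal/mol or less counts as about the same. For this step the calculation gives a barrier of 8.2 kcal/mol in the gas phase. Acetonitrile raises the barrier by 0.2 kcal/mol in the conductor-like model and lowers it by 0.1 kcal/mol in SMD: both count as about the same as in the gas phase. Toluene raises the barrier by 0.1 kcal/mol in the conductor-like model and leaves it unchanged to the tenth of a kcal/mol in SMD: both count as about the same as in the gas phase. Between the two solvents in the conductor-like model the barrier differs by 0.1 kcal/mol, which counts as about the same. The charges are IAO charges. The labelled atoms are the ring atoms C8, O4, C5, C9, C1 and O7 of the drawn product and the carbonyl oxygen O10 on C1: O4-C8 and C1-O7 form, O4-C5, C9-C1 and C8-O7 drop to single bonds, and C5-C9 rises to a double bond. The labelled atoms bear about as much charge, whatever its sign, at the transition state as at the reactant end of the path. Take 100 steps computed alike whose labelled atoms bear about as much charge, signs aside, at the transition state: acetonitrile in the conductor-like model lowers the barrier in 47 of them, leaves it about the same in 35 and raises it in 18; this step is among the 35 with about the same barrier; in SMD acetonitrile leaves this step's barrier about the same.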